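Five reacting atoms make up the ring in which the bonds change, and the reaction as drawn carries their labels: `FC(F)(F)[C:8]#[N+:7][O-:9].COC[C:5](C)=[S:4]>>COC[C@@:5]1(C)[O:9][N:7]=[C:8](C(F)(F)F)[S:4]1`. C8, N7 and O9 belong to the first molecule, a nitrile oxide. In it, C8 is triple-bonded to N7, N7 carries a formal positive charge, and O9, singly bonded to N7, carries a formal negative charge. The one group on this molecule is the trifluoromethyl group on C8. C5 and S4 belong to the second molecule, a thioketone, with a double bond between the two atoms. C5 bears a methyl group and a methoxymethyl group. The sulfur end of the thioketone joins the nitrile oxide's carbon, and the C8-S4 bond forms. The oxygen of the nitrile oxide joins the thioketone's carbon, and the O9-C5 bond forms. C8-N7 drops to a double bond, and S4-C5 drops to a single bond. The new ring puts oxygen and sulfur on C5, now a stereocentre, and nitrogen and sulfur on C8. As drawn, this reaction is a 1,3-dipolar cycloaddition of a nitrile oxide to a thiocarbonyl group; a card (the numbers of one class's reactions, counted together) of that class is counted over 34 such reactions that we have computed ourselves; they all pair a nitrile oxide with a thioaldehyde whose thioformyl group stands on a saturated carbon or an aromatic ring, or a thioketone; they have 11 to 21 non-hydrogen atoms in all. Measured from the separated molecules, every barrier here is an electronic energy at ωB97M-V/def2-TZVP//B3LYP-D3(BJ)/def2-SVP in the gas phase. Eight of ten barriers of the card lie between 1.7 kcal/mol and 5.5 kcal/mol; the median is 3.5 kcal/mol. The card's test on itself: each member is left out in turn and given the median of the others; the mean absolute error is 1.2 kcal/mol, and 79% of the estimates lie within two kcal/mol. Estimated from the other members alone, this reaction's barrier is 3.5 kcal/mol. Calculated, this reaction's barrier is 4.7 kcal/mol. This barrier lies inside the span in which eight of ten of the card's barriers lie. Estimate and calculation lie 1.2 kcal/mol apart, the estimate too low; on the mean the card errs by 1.2 kcal/mol, so this miss is about as large. At the saddle point, for C8-S4 eight of ten of the card's reactions have 2.35 Å to 2.49 Å, the card estimates 2.43 Å, and the calculation gives 2.38 Å; for O9-C5 eight of ten of the card's reactions have 2.34 Å to 2.57 Å, the card estimates 2.47 Å, and the calculation gives 2.60 Å.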